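Which bond has to be made and which broken in `CS(=O)(=O)[c:10]1[cH:7][cH:3][c:5]([O:11][CH2:4][CH:2]=[CH2:12])[cH:6][cH:13]1>>CS(=O)(=O)[C:10]1=[CH:7][C@H:3]([CH2:12][CH:2]=[CH2:4])[C:5](=[O:11])[CH:6]=[CH:13]1`? One bond forms, C3-C12, and one breaks, O11-C4. The other bonds on the list are changes of order around these two.

What are the ends of the new bond? C3 is a ring carbon bearing a hydrogen, and it stands next to C5, the ring carbon that carries the ether oxygen O11. C12 is the terminal methylene of the allyl chain. That chain runs from O11 through the methylene C4 and the methine C2 to C12. The methylsulfonyl group stands on C10, across the ring from C5.

What becomes of the chain? C2-C12 drops to a single bond and C4-C2 rises to a double bond. The chain now hangs on the ring by C12, and C4 is its terminal methylene.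

What becomes of the ring? C5-O11 rises to a double bond, which makes C5 a ketone carbon. C3-C5 and C3-C7 each drop to a single bond, so C3 is a saturated carbon bearing its hydrogen and the allyl chain. C7-C10 rises to a double bond, C10-C13 drops to a single bond, and C13-C6 rises to a double bond. The benzene ring of the ether has become the ring of a cyclohexadienone.

What shape do the reacting atoms take at the saddle point? In the transition state C3, C5, O11, C4, C2 and C12 form a ring of six atoms, and that ring is a chair. C7-C10 and C10-C13 are among the changing bonds that stand outside it.

How high is the barrier to this chair?

Each number in a solvent rests on single points at the gas-phase geometries, in electronic energy at B3LYP-D3(BJ)/def2-SVP, and is set against the gas phase; the barrier is counted from the minimum at the reactant end of the path; up to 0.5 kcal/mol counts as about the same. The calculation gives a barrier of 34.3 kcal/mol in the gas phase.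

In the conductor-like model acetonitrile lowers the barrier by 1.5 kcal/mol and toluene lowers it by 0.9 kcal/mol. In SMD acetonitrile lowers the barrier by 1.2 kcal/mol and toluene lowers it by 0.7 kcal/mol. Which of the two continuum models is used, the conductor-like one or SMD, moves the barrier by no more than 0.5 kcal/mol for either solvent.

By charge is meant the IAO charge. The labelled atoms as drawn are the ring carbons C3, C5, C6, C7, C10 and C13, the ether oxygen O11 and the allyl carbons C4, C2 and C12, and the bonds that change at them are C3-C12, O11-C4, C5-O11, C4-C2, C3-C5, C2-C12, C3-C7, C7-C10, C10-C13 and C13-C6. The labelled atoms bear 0.20 e more charge, whatever its sign, at the transition state than at the reactant end of the path. In every 100 steps computed alike whose labelled atoms bear over 0.10 e more charge, signs aside, at the transition state, acetonitrile in the conductor-like model lowers the barrier in 62, raises it in 17 and leaves it about the same in 21: this step belongs to the 62 with the lower barrier; in SMD acetonitrile lowers this step's barrier.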